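`Clc1cccc(/[N:4]=[CH:5]/[O:8][c:2]2ccccc2)c1>>Clc1cccc([N:4]([CH:5]=[O:8])[c:2]2ccccc2)c1`

`Fc1ccccc1/[N:4]=[CH:5]/[O:8][c:2]1ccccc1>>Fc1ccccc1[N:4]([CH:5]=[O:8])[c:2]1ccccc1`

Read from left to right, both reactions drawn here are of one class: each is a Chapman rearrangement.

The single change between the two structures is the aryl ring on N4: a 3-chlorophenyl group in the 3-chlorophenyl member, a 2-fluorophenyl group in the 2-fluorophenyl member. Each reactant is a phenyl formimidate. C5 carries one hydrogen, is double-bonded to N4 and single-bonded to O8, and O8 is joined through C2 to an unsubstituted phenyl ring. In both reactions that phenyl ring passes from O8 to N4: the bond C2-N4 forms and the bond C2-O8 breaks. As drawn, O8-C5 rises to a double bond and C5-N4 drops to a single bond. The changed group stands directly on N4, an atom that gains a bond. Its halogen stands on the ring and on neither of the reacting atoms. In the 3-chlorophenyl member, the chlorine is meta to the ring carbon bonded to N4; in the 2-fluorophenyl member, the fluorine is ortho to that carbon, on the adjacent ring position. Each product is a formamide: N4 carries the phenyl ring through C2, the halogenated ring, and C5, while C5 keeps its hydrogen and is double-bonded to O8.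

Every barrier below is computed at B3LYP-D3(BJ)/def2-SVP in the gas phase; either member's barrier starts from the reactant at its lowest located minimum; both kinds of energy are asked on one set of geometries, optimised at B3LYP-D3(BJ)/def2-SVP, with the harmonic frequencies from there; which barrier is the lower is said only for gaps over 1.0 kcal/mol; 298.15 K and 1 atm, ideal gas, are the conditions of the free energies.

The 3-chlorophenyl member comes to a barrier of 44.9 kcal/mol in electronic energy, the 2-fluorophenyl member to one of 43.1 kcal/mol; between the two lies a gap of 1.8 kcal/mol, the 2-fluorophenyl member being the lower.

The barriers in free energy are 43.0 kcal/mol for the 3-chlorophenyl member and 42.6 kcal/mol for the 2-fluorophenyl member, a gap of 0.4 kcal/mol: too close to call.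

The 3-chlorophenyl member's barrier moves by -1.9 kcal/mol from electronic energy to free energy, the 2-fluorophenyl member's by -0.5 kcal/mol; the 2-fluorophenyl member's barrier less the 3-chlorophenyl member's makes a gap of -1.8 kcal/mol before the change and of -0.4 kcal/mol after, a move of 1.4 kcal/mol.

Across 178 counted pairs of 132 reactions in this class, the sizes of the moves have these medians: 1.0 kcal/mol for a barrier, 0.5 kcal/mol for a gap; for eight of ten gaps the move is 0.9 kcal/mol or less; of the 99 pairs whose gap is called in electronic energy, the order is kept in free energy by 79, turned round by none and too close to call for 20; this pair is among those counted.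

With a further pair of the class in view, carry the gap over from electronic energy to free energy unchanged and allow 0.9 kcal/mol, which covers eight cases of ten; a single barrier is another matter: its median move, 1.0 kcal/mol, is at least twice the gap's, 0.5 kcal/mol; these numbers leave aside how near the harmonic treatment comes to the truth.

For this pair the gap's move is 1.4 kcal/mol: beyond the 0.9 kcal/mol of eight in ten; the order of the two is called in electronic energy and too close to call in free energy.

How often such an estimate holds was counted on some computed cases of the class; for further cases it may hold less often.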